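The bonds to be made and broken are read from the labelled atoms of this reaction: `CCC(=O)[C:6]1=[CH:2][C:1](=O)[C:8]1(C)C>>CCC(=O)[C:6]([CH:2]=[C:1]=O)=[C:8](C)C`. As drawn, from left to right, this step is an electrocyclic ring opening of a cyclobutenone to a vinylketene. The reactant has a four-membered carbon ring made up of C1, C2, C6 and C8. C1 is a carbonyl carbon, with its oxygen outside the ring. C2 carries one hydrogen and is double-bonded to C6. C6 bears a propanoyl group, attached through that group's carbonyl carbon. C8 bears two methyl groups. C1-C8 breaks, and this is the one bond drawn as lost; the ring opens there. No bond is drawn between atoms that were unbonded in the reactant. C2-C6 drops to a single bond. C1-C2 rises to a double bond, which leaves C1 in the ketene unit, double-bonded to both C2 and its oxygen. C6-C8 rises to a double bond. The product is an open chain, and its new alkene has four carbon substituents: the two methyl groups on C8, and the propanoyl group and the ketene unit on C6. Every structure stays as optimised in the gas phase; a solvent model changes the energy alone; the level is B3LYP-D3(BJ)/def2-SVP throughout, and the kind of energy is electronic; every barrier is taken from the reactant at its lowest located minimum. In the gas phase this step's barrier is 29.2 kcal/mol; in a conductor-like polarizable continuum model of acetonitrile it is 30.3 kcal/mol; that makes a shift of +1.1 kcal/mol. Across the 919 steps counted in this class, the barrier shifts by a median of +1.4 kcal/mol, in eight of ten steps by +0.4 kcal/mol to +2.1 kcal/mol; this step belongs to those counted and lies within that span. Where a further step of this class comes in, add 1.4 kcal/mol to the value in the gas phase, and the result estimates that step's barrier in the conductor-like model of acetonitrile, plus or minus 1.0 kcal/mol, the span's greatest distance from the median; the margin tells how well the one medium's barrier can stand in for the other's, nothing on the continuum model's accuracy; the margin of this class is larger than half of its median shift (1.0 kcal/mol against 1.4 kcal/mol): in eight of ten counted steps the barrier shifts the same way, by +0.4 kcal/mol at one end and +2.1 kcal/mol at the other. Carried out on this step, the rule gives 29.2 kcal/mol plus 1.4 kcal/mol, that is 30.6 kcal/mol; the barrier computed in the conductor-like model of acetonitrile is 30.3 kcal/mol, a distance of 0.3 kcal/mol, inside the margin; with nothing added the gap would be 1.1 kcal/mol.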